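Trust nothing yet but the drawing: `COC(=O)[N-:7][N+:4](C)=[CH2:5].C/[CH:6]=[CH:9]\OC(F)(F)F>>COC(=O)[N:7]1[N:4](C)[CH2:5][C@H:6](C)[C@@H:9]1OC(F)(F)F`. Read it atom by atom. In `COC(=O)[N-:7][N+:4](C)=[CH2:5]`, N7 carries the formal negative charge and a methoxycarbonyl group, and it is bonded to N4. N4 carries the formal positive charge and a methyl group, and a double bond joins it to C5, a methylene end with hydrogens and nothing else on it. In `C/[CH:6]=[CH:9]\OC(F)(F)F`, the double bond C6-C9 is drawn cis: C6 bears a methyl group, and C9 bears a trifluoromethoxy group through its oxygen. The drawing settles which atoms meet: C5-C6 forms and N7-C9 forms. C5-N4 drops to a single bond, and C6-C9 drops to a single bond. The methoxycarbonyl group stays on N7, and each of the other groups stays on the atom that bore it. The product as drawn, `COC(=O)N1[C@@H](OC(F)(F)F)[C@@H](C)CN1C`, holds a five-membered ring.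

As drawn, from left to right, this step is a 1,3-dipolar cycloaddition of an azomethine imine to an alkene. The transition state in this calculation has the endo shape.

All of that is drawing. Numbers need their terms pinned down, and a sceptic asks for those ahead of any value. The level is B3LYP-D3(BJ)/def2-SVP in the gas phase, the energies are given in electronic energy and a barrier is counted from the complex of the two partners, unless something else is named. The charges are IAO charges and the bond orders are of Wiberg's kind, in the IAO basis.

Now take the four atoms that the new bonds join: C5, C6, N7 and C9. How far apart do the pairs C5-C6 and N7-C9 stand at the opening of the stretch in which they change? 1% into the stretch of the path in which the bonds change, the electronic energy at B3LYP-D3(BJ)/def2-SVP in the gas phase stands at 5.1 kcal/mol above the complex of the two partners; C5-C6 is 2.79 Å long (bond order 0.06), N7-C9 is 2.56 Å long (0.07).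

Next comes the summit of the path. Where does the transition state lie? The transition state comes at 40% of the stretch of the path in which the bonds change. And how far have C5-C6 and N7-C9 come at that point, in bond order? The two forming bonds have made 31% of their change in bond order at the transition state, on average: by that measure (under 40% early, over 60% late) it is early; where it lies on the way, in per cent of the stretch, is another measure. How high does the transition state stand, on two separate reckonings? The climb comes out as a 12.0 kcal/mol barrier above the complex of the two partners, in electronic energy at B3LYP-D3(BJ)/def2-SVP in the gas phase, and as a 15.4 kcal/mol barrier above the complex of the two partners, in electronic energy at ωB97M-V/def2-TZVP//B3LYP-D3(BJ)/def2-SVP in the gas phase. The path runs in one stage.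

Back to C5-C6 and N7-C9, the two bonds that the drawing demanded. What do they measure towards the close of the stretch? 97% into the stretch of the path in which the bonds change, the electronic energy at B3LYP-D3(BJ)/def2-SVP in the gas phase stands at 30.1 kcal/mol below the complex of the two partners; C5-C6 is 1.58 Å long (bond order 0.96), N7-C9 is 1.57 Å long (0.92). Still, from the point at 97% of that stretch the energy has 14.2 kcal/mol yet to fall to the minimum at the product end of the path. The calculation gives a -44.3 kcal/mol reaction energy between the minima at the two ends of the path, in electronic energy at B3LYP-D3(BJ)/def2-SVP in the gas phase.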